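How much does the barrier of this step depend on the kind of calculation, and what should I allow for on a next step of its class?

Good question, and the structures come first: `O=c1o[cH:9][cH:4][cH:3][c:2]1C(F)(F)F.CS[C:7]#[C:1]C>>CS[C:7]1=[C:1](C)[C@@H:9]2OC(=O)[C@@:2]1(C(F)(F)F)[CH:3]=[CH:4]2`. As drawn, from left to right, this step is a Diels-Alder reaction of a 2-pyrone with an alkyne.

Start with the groups on the reacting atoms. The pyrone `O=c1o[cH:9][cH:4][cH:3][c:2]1C(F)(F)F` has a ring of six atoms: the carbonyl carbon, the ring oxygen, and the four carbons C9, C4, C3 and C2. C2 carries the trifluoromethyl group and stands next to the carbonyl carbon. C9 carries one hydrogen and stands next to the ring oxygen. C3 and C4 each carry one hydrogen and lie between those two ends. In the alkyne `C[C:1]#[C:7]SC` the triple bond joins C7 to C1. C7 carries the methylthio group, and C1 carries a methyl group.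

Now the bonds. Two bonds form, and each joins an end of the pyrone's four-carbon stretch to an alkyne carbon. C2-C7 forms and links the carbon bearing the trifluoromethyl group to the carbon bearing the methylthio group. C9-C1 forms and links the carbon next to the ring oxygen to the carbon bearing the methyl group. Write the ring with double bonds at C2-C3 and C4-C9: each of these drops to a single bond, and C3-C4 rises to a double bond. C7-C1, a triple bond in the alkyne, is a double bond in the product.

New in the product are two bridgehead carbons. C2 bears the trifluoromethyl group, the carbonyl carbon, C3 and C7; C9 bears its hydrogen, the ring oxygen, C4 and C1. Three bridges of two atoms each join them: C3-C4, C7-C1, and the carbonyl carbon with the ring oxygen.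

Geometries from B3LYP-D3(BJ)/def2-SVP; on them electronic energies in the gas phase, barriers from the separated molecules. This step's barrier is 27.1 kcal/mol at B3LYP/def2-SVP and 16.3 kcal/mol at B3LYP-D3(BJ)/def2-SVP: it moves by -10.8 kcal/mol. For that change the class's median is -10.0 kcal/mol over 77 steps computed alike; eight of ten lie between -11.0 kcal/mol and -8.9 kcal/mol; this step lies inside that span. In eight of ten or more of these steps the class's median, added to the barrier at B3LYP/def2-SVP, gave the barrier at B3LYP-D3(BJ)/def2-SVP to within 1.1 kcal/mol: on a next step of the class computed alike allow for that much. This step's own sum, 17.1 kcal/mol, misses its barrier at B3LYP-D3(BJ)/def2-SVP by 0.8 kcal/mol: within the allowance; taken as it is, the barrier at B3LYP/def2-SVP misses that at B3LYP-D3(BJ)/def2-SVP by 10.8 kcal/mol; this step is one of the 77 steps counted. With the geometries unchanged, a better level, ωB97M-V/def2-TZVP, gives this step a barrier of 23.9 kcal/mol.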